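`C[CH:1](C)[C:3]([NH:2][c:7]1cc(NC(=O)c2ccc(-c3ccc(Cl)cc3)o2)cc[cH:4]1)=[O:5]`

A: The part that moves is C3-N2, the bond joining the carbonyl carbon to the nitrogen. Here is the molecule: `C[CH:1](C)[C:3]([NH:2][c:7]1cc(NC(=O)c2ccc(-c3ccc(Cl)cc3)o2)cc[cH:4]1)=[O:5]`

B: What happens here is a rotation about the carbon-nitrogen bond of an N-aryl amide.

A: C3 carries O5 as its carbonyl oxygen and holds the isopropyl group through C1. N2 carries H2 and C7, and C7 belongs to a benzene ring with C4 as a direct neighbour. Further round that ring, another amide leads to a furan bearing a chlorophenyl ring.

B: Which atoms trade places across the bond?

A: At the outset C7 stands on the side of O5, and at the finish H2 does.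

B: The neural network potential OrbMol v2 gave energies and geometries alike.

A: The forecaster took the start for an ordinary secondary anilide, with a weak contact between O5 and a ring hydrogen beside C7 adding a little help. The forecaster reasoned that turning about C3-N2 broke the overlap of the nitrogen lone pair with the carbonyl, and that this lone pair was already partly shared with a ring bearing a mildly withdrawing amido group meta to N2. The forecaster added that the branched isopropyl group strained the start and that twisting relieved this, and placed the barrier below that of simple amides. For the finish, the forecaster pictured the ring pushed against the isopropyl group and forced out of plane, at the cost of its overlap with nitrogen and of the ring contact. That led the forecaster to judge the finish clearly above the start, somewhat more so than in a methyl amide. At the saddle point, the forecaster pictured nitrogen pyramidalising and C3-N2 stretching as it lost its double-bond character.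

B: How do the atoms stand on the calculated path?

A: At the top C7 and H2 straddle the carbonyl plane and lean toward O5. The torsion O5-C3-N2-H2 reads 70° at the top, against about 180° at the outset and about 10° at the finish. The dihedral angle O5-C3-N2-C7 reads -61° at the top, against about 5° at the outset and about 180° at the finish.

B: And the energy?

A: The measure is electronic energy in the gas phase, the zero the starting minimum.

B: On that scale the path crosses a 15.8 kcal/mol barrier.

A: Only one starting conformer was followed.

B: Where does the path stop?

A: The end lies 3.2 kcal/mol above the start. The finish faces a return barrier of 12.6 kcal/mol.

B: What happens along the bond itself and around it?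

A: At the top C3-N2 comes to 1.45 Å; it is 1.37 Å at the outset and 1.37 Å at the finish. At the top C3-O5 comes to 1.20 Å; it is 1.21 Å at the outset and 1.22 Å at the finish. At the outset the sum of the three bond angles at N2 is 360°, at the top about 340°, at the finish 360°.

B: Does anything else turn?

A: The group joined through C1-C3 turns as well. N2-C7 turns as well on the way. The tilt about N2-C7, counted from flat, is about 10° at the outset, about 30° at the top and about 50° at the finish.

B: What stands behind these figures?

A: The potential was trained to reproduce ωB97M-V/def2-TZVPD results.

B: How did the forecast fare?

A: On the barrier the forecaster said 15.5 kcal/mol, which is 0.3 kcal/mol too low. The forecast of 4.0 kcal/mol for end minus start was 0.8 kcal/mol too high. On the axis at the saddle point the forecaster said 1.44 Å, which is 0.01 Å too short.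

B: Does the bond have another route?

A: The bond can also turn with the nitrogen pyramid inverted; that saddle point was not computed.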